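Which groups stand at the reacting atoms of the step `C[C@@]1(c2ccccc2)C[C@@H:2]2[C:9](=O)[O:7][C@H:5]1[CH:8]=[CH:4]2>>O=[C:9]=[O:7].C[C@@]1(c2ccccc2)C[CH:2]=[CH:4][CH:8]=[CH:5]1`, which bonds are lost, and what does the calculation give for it? C2 carries one hydrogen and is bonded to the carbonyl carbon C9, to the alkene carbon C4 and to a ring methylene group. C5 carries one hydrogen and is bonded to the ester oxygen O7, to the alkene carbon C8 and to the ring carbon that bears a methyl group and a phenyl group. As drawn, from left to right, this step is a retro-Diels-Alder loss of carbon dioxide from the bicyclic adduct of a 2-pyrone and an alkene. In the reactant `C[C@@]1(c2ccccc2)C[C@H:2]2[CH:4]=[CH:8][C@@H:5]1[O:7][C:9]2=O`, C2 and C5 are the bridgeheads, and three bridges of two atoms each join them. The product side holds two molecules. Carbon dioxide `O=[C:9]=[O:7]` consists of C9, O7 and the carbonyl oxygen. The other molecule, `C[C@]1(c2ccccc2)[CH:5]=[CH:8][CH:4]=[CH:2]C1`, is a ring of six atoms with two carbon-carbon double bonds joined by one single bond. Two bonds break, C2-C9 and C5-O7. No bond joins a new pair of atoms on the product side. C2-C4 rises to a double bond, and C8-C5 rises to a double bond. C4-C8 drops to a single bond. In carbon dioxide, O7-C9 rises to a double bond. C5 is now an alkene carbon beside the carbon bearing the methyl and phenyl groups, and C2 is an alkene carbon beside the methylene group. The energies are electronic, in the gas phase; the geometries come from B3LYP-D3(BJ)/def2-SVP and stay the same at both levels; by reaction energy is meant the difference between the separate, relaxed molecules of the two sides. The reaction energy of this step is -4.4 kcal/mol at B3LYP-D3(BJ)/def2-SVP, -10.9 kcal/mol at B3LYP-D3(BJ)/def2-TZVP; that is a shift of -6.5 kcal/mol. In this class, with 384 steps counted, the median shift is -6.7 kcal/mol, with eight of ten between -7.5 kcal/mol and -6.2 kcal/mol; among those counted, this step lies inside that span. For a further step in this class, take 6.7 kcal/mol off its reaction energy at B3LYP-D3(BJ)/def2-SVP to estimate the one at B3LYP-D3(BJ)/def2-TZVP, give or take 0.8 kcal/mol, that span's farthest reach from its median; that margin is on the change of level alone. Worked on this step, -4.4 kcal/mol less 6.7 kcal/mol makes -11.1 kcal/mol, against -10.9 kcal/mol at B3LYP-D3(BJ)/def2-TZVP, a gap of 0.2 kcal/mol, inside the margin.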